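`C=[CH:5][O:7]/[C:3](N)=[C:8](\C)O`

The ring where the bonds change, with C5, O7, C3 and C8 as its four atoms at the saddle point, belongs to this one-molecule reaction: `C=[CH:5][O:7]/[C:3](N)=[C:8](\C)O>>C=[CH:5][C@:8](C)(O)[C:3](N)=[O:7]`. In this step a carbon-carbon bond forms, a carbon-oxygen bond breaks, a carbon-oxygen single bond becomes a double bond and a carbon-carbon double bond becomes a single bond; the steps of its class, steps that start from one molecule, taken from a public data set and computed anew, all share this pattern of bonds between the same elements. The sorting looks at the changing bonds and at which of them share an atom, at nothing beyond in the molecule; the members hold up to 10 non-hydrogen atoms. The reactant is an open chain, with O7 between two carbons, each of them part of a carbon-carbon double bond. On one side of O7 stands a vinyl group, attached through C5. C5 carries one hydrogen and is double-bonded to a methylene end. On the other side of O7 stands C3, which also holds an amino group and is double-bonded to C8. C8 bears a methyl group and a hydroxyl group. Every position on the double bond between C3 and C8 is filled, with no hydrogen on either carbon. Now the labelled changes. C8-C5 forms, joining the vinyl group to the carbon that holds the methyl and the hydroxyl. C5-O7 breaks, and O7 then has C3 as its one neighbour. C3-O7 rises to a double bond, and C3-C8 drops to a single bond. The product is a primary amide with O7 as its carbonyl oxygen. Its new centre is C8, a quaternary stereocentre with four different groups: methyl, hydroxyl, vinyl and the amide carbon C3. B3LYP-D3(BJ)/def2-SVP for energies, geometries and harmonic frequencies alike, an ideal gas at 298.15 K and 1 atm; in this class one molecule passes through the saddle point, and barriers count from the minimum at the reactant end of the path. To the electronic barrier are added the changes in zero-point energy and thermal enthalpy and the entropy term, which is minus the temperature times the change in entropy. In free energy the barrier of this step reads 49.9 kcal/mol, in electronic energy 50.7 kcal/mol: they differ by the correction, -0.8 kcal/mol. 79 steps counted for the class: a median correction of -1.8 kcal/mol, four in five between -3.5 kcal/mol and -0.3 kcal/mol; this step's correction lies inside that range. The rule to carry over: electronic barrier less 1.8 kcal/mol gives the barrier in free energy, within 1.7 kcal/mol for at least four in five counted steps. 50.7 kcal/mol less 1.8 kcal/mol leaves 48.9 kcal/mol; computed: 49.9 kcal/mol; the gap, 1.0 kcal/mol, lies inside the margin.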